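`N#Cc1cccc(-[c:1]2[n:2][n:9][cH:11][n:8][n:5]2)c1.[CH:10]#[CH:6]`

On C1 of the six-membered ring of C1, N2, N9, C11, N8 and N5 in `N#Cc1cccc(-[c:1]2[n:2][n:9][cH:11][n:8][n:5]2)c1` sits a phenyl ring that carries a cyano group. The neighbours of C1 in the ring are N2 and N5. The other ring carbon, C11, bears one hydrogen and has N9 and N8 as its neighbours. In the partner `[CH:10]#[CH:6]`, C10 and C6 each carry one hydrogen, and no other group stands on either.

The step as drawn is `N#Cc1cccc(-[c:1]2[n:2][n:9][cH:11][n:8][n:5]2)c1.[CH:10]#[CH:6]>>N#Cc1cccc([C@@:1]23[N:2]=[N:9][C@@H:11]([N:8]=[N:5]2)[CH:6]=[CH:10]3)c1`. The step drawn here, read from left to right, is a Diels-Alder reaction of an azine with an alkyne.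

Which bonds must change? Two bonds form: C1-C10 and C11-C6. In the drawn product, C1 and C11 are joined through three bridges of two atoms each: N2 and N9, N5 and N8, C10 and C6. N2-N9 rises to a double bond, and so does N5-N8. C1-N2, C1-N5, N8-C11 and N9-C11 each drop to a single bond. C10-C6 is drawn triple in the partner and double in the product.

How high is the barrier for this step, and how far does the number differ from level to level? The saddle point and the minima on both sides were optimised at B3LYP-D3(BJ)/def2-SVP in the gas phase, and every other level here is a single point on those geometries.

What does the geometry's own level give? The level is B3LYP-D3(BJ)/def2-SVP in the gas phase, the energies are given in electronic energy and a barrier is counted from the separated molecules, unless something else is named. For this step the calculation finds a barrier of 13.9 kcal/mol at B3LYP-D3(BJ)/def2-SVP in the gas phase, in electronic energy, above the separated molecules. Its energy balance comes to a reaction energy of -37.8 kcal/mol at B3LYP-D3(BJ)/def2-SVP in the gas phase, in electronic energy, between the separate, relaxed molecules of the two sides.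

What does B3LYP/def2-SVP give, with the basis set unchanged? Here the barrier entry is a barrier of 21.2 kcal/mol at B3LYP/def2-SVP//B3LYP-D3(BJ)/def2-SVP in the gas phase, in electronic energy, above the separated molecules. The balance of the step stands at a reaction energy of -31.0 kcal/mol at B3LYP/def2-SVP//B3LYP-D3(BJ)/def2-SVP in the gas phase, in electronic energy, between the separate, relaxed molecules of the two sides. In electronic energy in the gas phase, the change from B3LYP-D3(BJ)/def2-SVP to B3LYP/def2-SVP//B3LYP-D3(BJ)/def2-SVP raises the barrier, counted from the separated molecules, by 7.3 kcal/mol.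

And with the basis set changed to that of B3LYP-D3(BJ)/def2-TZVP? The computed value is a barrier of 16.0 kcal/mol at B3LYP-D3(BJ)/def2-TZVP//B3LYP-D3(BJ)/def2-SVP in the gas phase, in electronic energy, above the separated molecules. For the two sides, this comes with a reaction energy of -34.3 kcal/mol at B3LYP-D3(BJ)/def2-TZVP//B3LYP-D3(BJ)/def2-SVP in the gas phase, in electronic energy, between the separate, relaxed molecules of the two sides. In electronic energy in the gas phase, the change from B3LYP-D3(BJ)/def2-SVP to B3LYP-D3(BJ)/def2-TZVP//B3LYP-D3(BJ)/def2-SVP raises the barrier, counted from the separated molecules, by 2.1 kcal/mol.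

Three further levels remain, each with a functional and a basis set of its own. What does M06-2X/6-311+G(d,p) give? On the same geometries the calculation yields a barrier of 15.7 kcal/mol at M06-2X/6-311+G(d,p)//B3LYP-D3(BJ)/def2-SVP in the gas phase, in electronic energy, above the separated molecules. Beside it stands a reaction energy of -37.7 kcal/mol at M06-2X/6-311+G(d,p)//B3LYP-D3(BJ)/def2-SVP in the gas phase, in electronic energy, between the separate, relaxed molecules of the two sides. In electronic energy in the gas phase, the change from B3LYP-D3(BJ)/def2-SVP to M06-2X/6-311+G(d,p)//B3LYP-D3(BJ)/def2-SVP raises the barrier, counted from the separated molecules, by 1.8 kcal/mol.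

What comes from ωB97M-V/def2-TZVP? The calculation arrives at a barrier of 17.1 kcal/mol at ωB97M-V/def2-TZVP//B3LYP-D3(BJ)/def2-SVP in the gas phase, in electronic energy, above the separated molecules. The balance of the step reads as a reaction energy of -38.6 kcal/mol at ωB97M-V/def2-TZVP//B3LYP-D3(BJ)/def2-SVP in the gas phase, in electronic energy, between the separate, relaxed molecules of the two sides. In electronic energy in the gas phase, the change from B3LYP-D3(BJ)/def2-SVP to ωB97M-V/def2-TZVP//B3LYP-D3(BJ)/def2-SVP raises the barrier, counted from the separated molecules, by 3.2 kcal/mol.

Which values belong to ωB97X-D/def2-TZVP, the last of the series? The barrier entry is a barrier of 19.3 kcal/mol at ωB97X-D/def2-TZVP//B3LYP-D3(BJ)/def2-SVP in the gas phase, in electronic energy, above the separated molecules. With it goes a reaction energy of -37.2 kcal/mol at ωB97X-D/def2-TZVP//B3LYP-D3(BJ)/def2-SVP in the gas phase, in electronic energy, between the separate, relaxed molecules of the two sides. In electronic energy in the gas phase, the change from B3LYP-D3(BJ)/def2-SVP to ωB97X-D/def2-TZVP//B3LYP-D3(BJ)/def2-SVP raises the barrier, counted from the separated molecules, by 5.4 kcal/mol.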